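Start with the ring in `C[N:4]1[C:6](=O)[CH2:9][C@@H:7]1c1cccc(C#N)c1`. It has four members: N4, the carbonyl carbon C6, the methylene carbon C9 and the stereocentre C7. N4 carries a methyl group and sits beside the carbonyl oxygen's carbon. C7 carries a benzene ring that has a cyano group in the meta position. C9 has only its two hydrogens.

The products are `C[N:4]=[C:6]=O` and `[CH2:9]=[CH:7]c1cccc(C#N)c1`, so the ring must come apart across two opposite sides. C9-C6 breaks, and C7-N4 breaks. What remains of the ring are the other two sides. C9-C7 rises to a double bond and becomes the vinyl group on the arene, while N4-C6 rises to a double bond within the isocyanate. The methyl group stays on N4, and the aryl group stays on C7.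

For someone planning to use or to avoid this fragmentation, the practical question is how high the barrier is. A second question comes with it: how does that number depend on the level chosen for the energy? The saddle point and the minima on both sides were optimised at B3LYP-D3(BJ)/def2-SVP, and the other levels are single points on those structures. As for the convention, barriers are counted from the reactant at its lowest located minimum; unless something else is named they are given in electronic energy, in the gas phase, at B3LYP-D3(BJ)/def2-SVP.

The shifts come before the barriers themselves. What happens when the dispersion term is left off? For this saddle point, going from B3LYP-D3(BJ)/def2-SVP to B3LYP/def2-SVP//B3LYP-D3(BJ)/def2-SVP, in electronic energy in the gas phase, moves the barrier, counted from the reactant at its lowest located minimum, by 0.0 kcal/mol, which counts as about the same. Next is a level with another name and another basis set: going from B3LYP-D3(BJ)/def2-SVP to M06-2X/def2-TZVP//B3LYP-D3(BJ)/def2-SVP, in electronic energy in the gas phase, raises the barrier, counted from the reactant at its lowest located minimum, by 3.6 kcal/mol. For the remaining one, going from B3LYP-D3(BJ)/def2-SVP to PBE0-D3(BJ)/def2-TZVP//B3LYP-D3(BJ)/def2-SVP, in electronic energy in the gas phase, raises the barrier, counted from the reactant at its lowest located minimum, by 1.9 kcal/mol.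

Now the barriers, in the same order of levels. In the calculation, keeping the structures of the saddle point and of the minima on both sides as B3LYP-D3(BJ)/def2-SVP gave them, the barrier in electronic energy above the reactant at its lowest located minimum in the gas phase is 49.9 kcal/mol at B3LYP-D3(BJ)/def2-SVP, 49.9 kcal/mol at B3LYP/def2-SVP, 53.6 kcal/mol at M06-2X/def2-TZVP and 51.8 kcal/mol at PBE0-D3(BJ)/def2-TZVP.

What does the fragmentation cost from the intact ring to the two separate products? At the geometry's own level the calculation gives a 17.5 kcal/mol reaction energy in electronic energy between the separate, relaxed molecules of the two sides at B3LYP-D3(BJ)/def2-SVP in the gas phase. With the dispersion term left off it is an 11.4 kcal/mol reaction energy in electronic energy between the separate, relaxed molecules of the two sides at B3LYP/def2-SVP//B3LYP-D3(BJ)/def2-SVP in the gas phase. The third level yields a 15.3 kcal/mol reaction energy in electronic energy between the separate, relaxed molecules of the two sides at M06-2X/def2-TZVP//B3LYP-D3(BJ)/def2-SVP in the gas phase. The fourth comes out as a 21.2 kcal/mol reaction energy in electronic energy between the separate, relaxed molecules of the two sides at PBE0-D3(BJ)/def2-TZVP//B3LYP-D3(BJ)/def2-SVP in the gas phase.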